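How far along its path does the saddle point of this step lie, and does the step go with its class?

To name the bonds that have to be made and broken, start from the reaction as drawn: `CCC[C:7](=O)[O:5]/[C:9](C)=[CH:6]\[C:8](CC)=[O:3]>>CCC[C:7](=O)[O:3]/[C:8](CC)=[CH:6]\[C:9](C)=[O:5]`. O3-C7 forms and O5-C7 breaks. The step drawn here, read from left to right, is a 1,5-shift of an acyl group between the two oxygens of an enol ester of a 1,3-dicarbonyl compound.

Take the reactant atom by atom. C7 is the carbon of the acyl group: it carries a doubly bonded oxygen and a propyl chain, and its remaining bond goes to O5. The acyl group is therefore a butanoyl group. O5 links C7 to C9. C9 carries a methyl group and stands in a double bond to C6. C6 bears one hydrogen and joins C9 to C8. C8 carries an ethyl group and is doubly bonded to O3, the ketone oxygen. So the reactant has a chain of five atoms, O5, C9, C6, C8 and O3, with an oxygen at each end, and the butanoyl group sits on O5. The double bond between C9 and C6 is drawn with O5 and C8 cis to each other.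

Now read the product the same way. The butanoyl group sits on O3, with its propyl chain and its doubly bonded oxygen unchanged. O3 is now the ester oxygen, and O5 is the ketone oxygen. The chain between the two oxygens is rewritten with them. C8-C6 rises to a double bond. C9-O5 rises to a double bond. O3-C8 drops to a single bond. C6-C9 drops to a single bond. That makes one bond formed, one broken and four changed in order. The double bond between C8 and C6 is drawn with O3 and C9 cis to each other.

The two ends of the step are thus the same kind of molecule, and they differ in where the two small alkyl groups stand. In the reactant the methyl group is on the carbon that bears the ester oxygen, and the ethyl group is on the ketone carbon. In the product the ethyl group is on the carbon that bears the ester oxygen, and the methyl group is on the ketone carbon. The methyl group, the ethyl group and the hydrogen on C6 all keep their carbons.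

A bond's progress is the share made of its change in Wiberg bond order from end to end of the path; the energies, electronic, in the gas phase, at B3LYP-D3(BJ)/def2-SVP, count from the minimum at the reactant end of the path. The barrier comes to 13.1 kcal/mol, the reaction energy to +1.6 kcal/mol. The saddle point has O3-C7 at 1.74 Å (bond order 0.48) and O5-C7 at 1.76 Å (bond order 0.46). At the saddle point the two forming and breaking bonds have come 50% of their way on the mean; its class, 73 steps computed alike, has a median of 50%, with eight of ten from 49% to 51%: this step lies at that median. Of these steps the half with a reaction energy of +0.3 kcal/mol or under has its saddle points at a median of 50%, the other half at 51%: within a point of each other: in this class the two halves do not part; this step is of the half with the higher reaction energies. Its class beside two others computed alike, in the order of their median reaction energies; each gives that median and the median of how far the bonds have come at the saddle points: a 1,3-dipolar cycloaddition of an azomethine imine to an alkene, 120 steps: -37.5 kcal/mol, 31%; a transfer of two hydrogens from an amine borane to an imine, 36 steps: -19.1 kcal/mol, 38%; this step's class, 73 steps: +0.3 kcal/mol, 50%. In this step's class the bonds have come within one point of the class's median in eight of ten or more of the steps: so much to allow for on a next step of the class.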